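At the reactant end of the path, before any bond has started to change, each molecule still has the bonding it is drawn with, and the step as a whole is written `COC(=O)[C:1]#[N+:6][S-:2].CC/[CH:8]=[CH:5]/C=O>>CC[C@H:8]1[C:1](C(=O)OC)=[N:6][S:2][C@@H:5]1C=O`. As drawn, from left to right, this step is a 1,3-dipolar cycloaddition of a nitrile sulfide to an alkene.

In this case it is worth stating precisely what the two drawn ends contain, beginning with the nitrile sulfide. Its reacting chain runs from C1 through N6 to S2. C1 is triply bonded to N6, N6 carries a formal positive charge, and S2, singly bonded to N6, carries a formal negative charge. C1 bears a methyl ester group, attached through the carbonyl carbon of the ester; N6 and S2 bear no further group.

The other molecule is an alkene whose double bond joins C8 and C5. C8 bears an ethyl group, attached through its methylene carbon, and one hydrogen. C5 bears an aldehyde group and one hydrogen, so the aldehyde carbonyl stands directly next to the double bond.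

Two bonds form in this step. The new bond C1-C8 joins the carbon bearing the ester group to the carbon bearing the ethyl group. The new bond S2-C5 joins the sulfur to the carbon bearing the aldehyde group. C1-N6 drops to a double bond, and C8-C5 drops to a single bond. Each of these two remains a bond in the product, and the drawn structures mark no bond as broken.

The product is drawn as a five-membered ring holding three carbons, one nitrogen and one sulfur. Read round the ring, the atoms run C1, N6, S2, C5, C8 and back to C1. The formal charges on N6 and S2 are absent from the product as drawn. The ester group remains on C1, which carries no hydrogen at either end. The aldehyde group remains on C5, the ring carbon joined to sulfur, and the ethyl group remains on C8, the ring carbon joined to C1. C5 and C8 each keep their one hydrogen, and both are drawn as stereocentres with a defined configuration.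

How far a bond has come means the share that it has made of its change in Wiberg bond order between the path's two ends; energies are electronic, at B3LYP-D3(BJ)/def2-SVP, in the gas phase, counted from the complex of the two partners. 8.7 kcal/mol is the barrier, -35.0 kcal/mol the reaction energy. The saddle point has C1-C8 at 2.21 Å (bond order 0.28) and S2-C5 at 2.87 Å (bond order 0.17). 24%: so far, on the mean, the two forming bonds have come at the saddle point; over 410 steps of the class, computed alike, the median is 27%, and the middle eight tenths run from 22% to 32%: this step lies inside that span. Halved at the median of their reaction energies, -33.6 kcal/mol, these steps show a median of 26% at the saddle points of the more downhill half and of 29% in the other half: in this class the bonds have come less far at the saddle points of the more downhill steps; this step is of the more downhill half. Over 87 classes computed alike the classes' saddle points lie at a median of 27% in the most downhill third of the classes, by their median reaction energies (-107.9 kcal/mol to -31.5 kcal/mol), of 39% in the middle third and of 51% in the third at the uphill end (-9.5 kcal/mol to +39.7 kcal/mol); this step's class, at -33.6 kcal/mol, stands in the first third; for related steps textbooks know this direction, the more downhill the earlier the saddle point, as the Hammond postulate. Within 5 points of the median of this step's class: there lie eight of ten or more of its steps, and so much a next step of the class has to allow for; less far the more downhill that next step is. For steps of this kind the more reliable ωB97M-V/def2-TZVP puts the reaction energy about 10 kcal/mol lower than B3LYP-D3(BJ)/def2-SVP does, which would make it about -45 kcal/mol for this step. At ωB97M-V/def2-TZVP the median reaction energy for this step's class would be about -44 kcal/mol in place of -33.6 kcal/mol.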